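Two bonds have to be made in `c1ccc([C:9]#[N+:4][S-:6])cc1.C/[CH:1]=[CH:8]\c1ccco1>>C[C@H:1]1[S:6][N:4]=[C:9](c2ccccc2)[C@H:8]1c1ccco1`: C9-C8 and S6-C1. None has to be broken outright. C8-C1 drops to a single bond, and C9-N4, drawn triple in the reactant, stands as a double bond in the product.

As drawn, from left to right, this step is a 1,3-dipolar cycloaddition of a nitrile sulfide to an alkene.

In `[S-:6][N+:4]#[C:9]c1ccccc1` the chain runs from C9, which bears the phenyl group, through N4 to S6, with the formal positive charge on N4 and the formal negative charge on S6. In `C/[CH:1]=[CH:8]\c1ccco1` C1 carries the methyl group and C8 carries the furan ring. The new bonds therefore join C9 to the carbon with the furan ring and S6 to the carbon with the methyl group. The product `C[C@H]1SN=C(c2ccccc2)[C@H]1c1ccco1` is a five-membered ring with sulfur and nitrogen as neighbours. Its phenyl group and furan ring stand on adjacent ring carbons, and its methyl group stands on the carbon bound to sulfur.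

Three questions are open. How high does the saddle point lie above the two molecules? How much energy separates the two sides of the step? And how far do those two numbers differ from one level to another?

The saddle point and the minima on both sides were optimised at B3LYP-D3(BJ)/def2-SVP, and every other level taken up here is a single point on those structures. Here the level is B3LYP-D3(BJ)/def2-SVP in the gas phase, energies are told in electronic energy and a barrier is measured from the separated molecules, save where something else is named. For the saddle point the calculation finds a barrier of 6.8 kcal/mol above the separated molecules, in electronic energy at B3LYP-D3(BJ)/def2-SVP in the gas phase. The two sides of the step stand apart by a reaction energy that comes to -39.8 kcal/mol between the separate, relaxed molecules of the two sides, in electronic energy at B3LYP-D3(BJ)/def2-SVP in the gas phase.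

Next in line is B3LYP-D3(BJ)/def2-TZVP, with the functional of the optimisation and another basis set. This single point gives a barrier of 9.4 kcal/mol above the separated molecules, in electronic energy at B3LYP-D3(BJ)/def2-TZVP//B3LYP-D3(BJ)/def2-SVP in the gas phase. For the step as a whole it has a reaction energy that comes to -36.4 kcal/mol between the separate, relaxed molecules of the two sides, in electronic energy at B3LYP-D3(BJ)/def2-TZVP//B3LYP-D3(BJ)/def2-SVP in the gas phase. Going from B3LYP-D3(BJ)/def2-SVP to B3LYP-D3(BJ)/def2-TZVP//B3LYP-D3(BJ)/def2-SVP, in electronic energy in the gas phase, raises the barrier, counted from the separated molecules, by 2.6 kcal/mol.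

The remaining single point changes both functional and basis set. It yields a barrier of 10.2 kcal/mol above the separated molecules, in electronic energy at M06-2X/6-31G(d)//B3LYP-D3(BJ)/def2-SVP in the gas phase. Its counterpart for the whole step is a reaction energy that comes to -46.3 kcal/mol between the separate, relaxed molecules of the two sides, in electronic energy at M06-2X/6-31G(d)//B3LYP-D3(BJ)/def2-SVP in the gas phase. Going from B3LYP-D3(BJ)/def2-SVP to M06-2X/6-31G(d)//B3LYP-D3(BJ)/def2-SVP, in electronic energy in the gas phase, raises the barrier, counted from the separated molecules, by 3.4 kcal/mol. Outside that comparison, ωB97M-V/def2-TZVP, which benchmarks usually find more accurate, gives this step a reaction energy of -50.0 kcal/mol on the same geometries.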